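How far apart do the two computed barriers of this step lie, and what can I allow for on a next step of the same kind?

Let us start with the groups that sit on and next to the reacting atoms, reading them off the drawing: `COc1ccc([CH2:4][C:3][O:8]C)cc1>>COc1ccc(/[CH:4]=[CH:3]\[O:8]C)cc1`. As drawn, from left to right, this step is a 1,2-shift of hydrogen in a singlet carbene.

Take the left-hand molecule slowly, beginning at C3. This is the carbene carbon, and it has two neighbours: the methoxy oxygen O8 and the carbon C4. It carries no hydrogen at all. O8 has a methyl group on its other side. Next to C3 stands C4, a methylene carbon with two hydrogens, one of which is named H4. Besides those two hydrogens, C4 is bonded to C3 and to a benzene ring. That ring has six carbons and a second methoxy group para to the point where the side chain is attached. Neither the ring nor this second methoxy group carries a label, and both appear unchanged on the right-hand side.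

Now for the bonds. H4 is the hydrogen that shifts, and it passes between two neighbouring carbons. The H4-C4 bond breaks, and the new H4-C3 bond forms. C4-C3 rises to a double bond. O8 stays attached to C3 on both sides of the arrow.

What is new in the product is that double bond and the hydrogen on C3. C3 now bears the former H4 and O8, and C4 bears its remaining hydrogen and the ring. As drawn, O8 and the ring stand cis across the double bond.

Gas phase, electronic energies, barriers from the reactant at its lowest located minimum; the geometries come from B3LYP-D3(BJ)/def2-SVP. This step's barrier reads 22.5 kcal/mol at B3LYP-D3(BJ)/def2-SVP and 23.8 kcal/mol at B3LYP-D3(BJ)/def2-TZVP, a move by +1.3 kcal/mol. In its class, 117 steps computed alike, the same change comes to +1.0 kcal/mol in the median and to between +0.3 kcal/mol and +1.8 kcal/mol in eight of ten: this step lies inside that span. What to allow for on a next step of this class computed alike: 0.8 kcal/mol around the barrier at B3LYP-D3(BJ)/def2-SVP with the class's median added, as in eight of ten or more of these steps. This step's own sum, 23.5 kcal/mol, misses its barrier at B3LYP-D3(BJ)/def2-TZVP by 0.3 kcal/mol: within the allowance; with nothing added the two barriers lie 1.3 kcal/mol apart; this step is one of the 117 steps counted.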